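Five atoms form the ring in which the bonds change at the transition state of `CC(=O)c1ccc([S@:8](=O)[O:1][CH2:3][C:6]#[C:4]C)cc1>>CC(=O)c1ccc([S:8](=O)([C:4](C)=[C:6]=[CH2:3])=[O:1])cc1`: S8, O1, C3, C6 and C4. In the reactant, S8 carries O1 and a second oxygen, and a chain runs from O1 through C3 and C6 to C4, which bears a methyl group. Around the ring, C4-S8 forms and C3-O1 breaks. C3 becomes the methylene end of a three-carbon unit with two double bonds, and S8 keeps both oxygens, with O1-S8 going from a single to a double bond. The pair differs in one group, the aryl group on S8: the 4-acetylphenyl member starts from `C[C:4]#[C:6][CH2:3][O:1][S@@:8](=O)c1ccc(C(C)=O)cc1`, the 4-methoxyphenyl member from `C[C:4]#[C:6][CH2:3][O:1][S@:8](=O)c1ccc(OC)cc1`. The changed group stands directly on S8, an atom that gains a bond, and its varied substituent sits para to S8 on the aromatic ring. What does this one change do to the barrier? Which features of the transition state differ between the two members? The setting, unless another is named: electronic energy, ωB97M-V/def2-TZVP//B3LYP-D3(BJ)/def2-SVP, the gas phase, with a barrier measured from the minimum at the reactant end of the path. In the calculation, going from the 4-methoxyphenyl member to the 4-acetylphenyl member raises the barrier in electronic energy above the minimum at the reactant end of the path at ωB97M-V/def2-TZVP//B3LYP-D3(BJ)/def2-SVP in the gas phase by 4.9 kcal/mol, from 27.6 kcal/mol to 32.5 kcal/mol.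

Now the transition states, beginning at S8, the atom that carries the changed group. The new bond at that atom is C4-S8. How long is it in each member? In the optimised structures, C4-S8 at the transition state of the 4-methoxyphenyl member, 1.94 Å, is shorter than that bond at the transition state of the 4-acetylphenyl member, 2.27 Å. O1 is the neighbour of S8 in the ring, and C3-O1 is the bond that breaks. How long has it become? Here, C3-O1 at the transition state of the 4-methoxyphenyl member, 1.62 Å, is shorter than that bond at the transition state of the 4-acetylphenyl member, 1.87 Å. Bond orders are Wiberg bond orders in the IAO basis, at B3LYP-D3(BJ)/def2-SVP. How far have C4-S8 and C3-O1 come in each member? For the pair of bonds, the mean share of their change in bond order that the two forming and breaking bonds have made at the transition state of the 4-methoxyphenyl member, 55%, is larger than that at the transition state of the 4-acetylphenyl member, 46%. Bond by bond, at the transition state of the 4-methoxyphenyl member, C3-O1 is less advanced than C4-S8. How evenly do the two bonds change? The computed structures give this contrast: the synchronicity at the transition state of the 4-acetylphenyl member, 0.97, is larger than that at the transition state of the 4-methoxyphenyl member, 0.49. Where does the saddle point stand on the path? Here, the transition state is central in both members. The step ends at `[CH2:3]=[C:6]=[C:4](C)[S:8](=O)(=[O:1])c1ccc(C(C)=O)cc1` and its 4-methoxyphenyl counterpart `[CH2:3]=[C:6]=[C:4](C)[S:8](=O)(=[O:1])c1ccc(OC)cc1`, and the reaction energy in electronic energy between the minima at the two ends of the path at ωB97M-V/def2-TZVP//B3LYP-D3(BJ)/def2-SVP in the gas phase for the 4-methoxyphenyl member, -13.1 kcal/mol, and that for the 4-acetylphenyl member, -12.1 kcal/mol, are about the same. Does the C3-O1 distance at the transition state go along with the barrier in this pair? In this pair the lower barrier in electronic energy above the minimum at the reactant end of the path at ωB97M-V/def2-TZVP//B3LYP-D3(BJ)/def2-SVP in the gas phase goes with the shorter C3-O1 distance at the transition state.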